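We put the step on the board: `C[C:9](C)(/[CH:6]=[CH:3]/c1ccoc1)[O:8][C:1]#[N:5]>>C[C:9](C)=[CH:6][C@@H:3](c1ccoc1)[N:5]=[C:1]=[O:8]`. The forecaster thought of the tertiary carbon C9 straight away. It reasoned that this carbon would make the breaking bond weak, and that it would tolerate partial positive character well.

As drawn, from left to right, this step is a [3,3]-sigmatropic rearrangement of an allylic cyanate or thiocyanate to an isocyanate or isothiocyanate.

Let us read the drawing before going on. C9 carries two methyl groups and O8, and C3 carries the furan ring. O8-C9 breaks and N5-C3 forms, while C1 stays bonded to both N5 and O8. C9-C6 rises to a double bond, C6-C3 drops to a single bond, C1-N5 drops from a triple to a double bond, and C1-O8 rises to a double bond. Counting from N5 through C1, O8, C9 and C6 to C3, we have six reacting atoms in a ring.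

With that drawn, what should the transition state look like? The forecaster pictured a dissociative arrangement with O8-C9 already stretched and N5-C3 still long. The furan ring on C3 was thought to help in the same direction by stabilising any partial charge developing there. The forecaster judged the isocyanate considerably more stable than the cyanate, and it reasoned that the step would run strongly downhill. It concluded that this downhill character and the charge-tolerant arrangement should ease the barrier. The transition state should resemble the reactant more than the product, so an early one was expected. The forecaster guessed one value for the barrier and one each for N5-C3 and O8-C9.

Now we turn to the calculation and take the distances. We start with the bond that breaks, where the optimised structure has an O8-C9 distance of 1.52 Å at the reactant end of the path. Next on the board goes an O8-C9 distance of 2.19 Å at the transition state. The forecast of 2.05 Å for O8-C9 was 0.14 Å too short, which counts as a hit.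

Now the bond that forms. We write down an N5-C3 distance of 1.46 Å at the product end of the path. Beside it goes an N5-C3 distance of 2.62 Å at the transition state. The forecast of 2.25 Å for N5-C3 was 0.37 Å too short.

Energies come next. Unless something else is named, an energy here is a free energy (harmonic, 1 atm) at M06-2X/def2-TZVP on geometries from B3LYP-D3(BJ)/def2-SVP in the gas phase and a barrier is counted from the minimum at the reactant end of the path. The overall step carries a reaction energy that comes to -17.8 kcal/mol in free energy (harmonic, 1 atm) between the minima at the two ends of the path at M06-2X/def2-TZVP//B3LYP-D3(BJ)/def2-SVP in the gas phase. How high is the climb? The barrier in free energy (harmonic, 1 atm) above the minimum at the reactant end of the path in the gas phase, always with the saddle point and the minima on both sides as optimised at B3LYP-D3(BJ)/def2-SVP, comes to 8.0 kcal/mol at B3LYP-D3(BJ)/def2-SVP, 5.5 kcal/mol at B3LYP-D3(BJ)/def2-TZVP, 18.4 kcal/mol at M06-2X/6-31G(d), 11.7 kcal/mol at PBE0-D3(BJ)/def2-SVP and 16.1 kcal/mol at M06-2X/def2-TZVP. The blind forecast of 19.0 kcal/mol for the barrier in free energy (harmonic, 1 atm) above the minimum at the reactant end of the path at M06-2X/def2-TZVP//B3LYP-D3(BJ)/def2-SVP in the gas phase was 2.9 kcal/mol too high.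

How far have the bonds come at the top of the climb? By bond order is meant the Wiberg bond order in the IAO basis, by charge the IAO charge, at B3LYP-D3(BJ)/def2-SVP. The two bonds drawn as forming and breaking carry an N5-C3 bond order of 0.12 at the transition state and an O8-C9 bond order of 0.22. The other ring bonds stand at a C1-O8 bond order of 1.52, a C9-C6 bond order of 1.38 and a C6-C3 bond order of 1.49. For the nitrogen we note -0.33 e on N5 at the reactant end of the path and -0.46 e on N5 at the transition state. For the oxygen we note -0.32 e on O8 at the reactant end of the path and -0.45 e on O8 at the transition state. Looking at each bond's journey, N5-C3 has covered 12% of the way to its product bond order, and O8-C9 has covered 72% of the way to its product bond order. Over both bonds, the two forming and breaking bonds have made 42% of their change in bond order on average. Along the path the bonds change in one stage, and along the path O8-C9 changes before N5-C3. The blind forecast that the transition state would be early does not hold: the transition state is central.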